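What does the barrier of this step come to, and what margin should I keep for a further step of its kind?

Start with the groups on the reacting atoms. One molecule is acetic acid, `C[C:1](=[O:8])O`: its carbonyl carbon C1 bears a methyl group and a hydroxyl group, and O8 is its carbonyl oxygen. The other is the hydrazone of formaldehyde, `[CH2:3]=[N:9]N`: C3 is a methylene end doubly bonded to N9, and N9 carries an amino group. The whole reaction, with labels on the reacting atoms, is `C[C:1](O)=[O:8].N[N:9]=[CH2:3]>>C[C:1]1(O)[O:8][CH2:3][N:9]1N`.

A carbon-nitrogen bond forms, a carbon-oxygen bond forms, a carbon-nitrogen double bond becomes a single bond and a carbon-oxygen double bond becomes a single bond: this pattern the step shares with the other members of its class, steps that start from two molecules, all from a public data set, all recomputed at one level. Of a structure only the changing bonds, and which of them have an atom in common, decide on membership; 9 non-hydrogen atoms is the largest member's size.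

Now the step itself. N9 attaches to the carbonyl carbon, and the new bond C1-N9 forms. O8 attaches to the methylene end, and the new bond O8-C3 forms. C1-O8 drops to a single bond, and C3-N9 drops to a single bond. At the saddle point the reacting atoms C1, O8, C3 and N9 form a ring of four atoms. The product `C[C:1]1(O)[O:8][CH2:3][N:9]1N` is new in its four-membered ring: C1 now bears O8 and N9 beside its methyl and hydroxyl groups, C3 is a methylene bound to O8 and N9, and N9 bears C1, C3 and the amino group.

The two barriers are taken from the separated molecules; one level serves throughout, B3LYP-D3(BJ)/def2-SVP, for geometries and harmonic frequencies too; free energies are for ideal gases at 1 atm each, 298.15 K; in this class two molecules meet at the saddle point. To reach a free energy of activation the electronic barrier is corrected for zero-point energy, for thermal enthalpy and, through minus the temperature times its change, for entropy. This step's barrier goes from 49.7 kcal/mol in electronic energy to 64.5 kcal/mol in free energy: by +14.8 kcal/mol. The entropy term alone comes to +14.1 kcal/mol: at the saddle point two molecules move as one unit, and free motion has turned into vibration. The class is counted over 46 steps: their median correction is +14.1 kcal/mol, and four in five of them fall between +12.8 kcal/mol and +15.1 kcal/mol; the step told here lies inside that range. To estimate a further step of this class, add 14.1 kcal/mol to its electronic barrier and expect to be within 1.3 kcal/mol, as for at least four in five counted steps. 49.7 kcal/mol plus 14.1 kcal/mol makes 63.8 kcal/mol; computed: 64.5 kcal/mol; the gap, 0.7 kcal/mol, lies inside the margin.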